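The step as drawn is `CC[C:7]#[N+:1][O-:4].CC(C)N(C)[C:6]#[N:8]>>CC[c:7]1[n:1][o:4][c:6](N(C)C(C)C)[n:8]1`. An ethyl group sits on C7, the carbon triple-bonded to N1, and N1 carries O4. In the other molecule, C6 carries a nitrogen with a methyl and an isopropyl group, and C6 is triple-bonded to N8. Partner A is `CC[C:7]#[N+:1][O-:4]`, which bears N1, O4 and C7, and partner B is `CC(C)N(C)[C:6]#[N:8]`, which bears C6 and N8. As drawn, from left to right, this step is a 1,3-dipolar cycloaddition of a nitrile oxide to a cyano group.

Which bonds have to change? C7-N8 and O4-C6 form, and they close a ring of five atoms: C7, N1, O4, C6 and N8. No bond is drawn as breaking. Do the two new bonds move as one, or does one of them move first? And how far along the way does the saddle point lie?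

Bond orders are Wiberg bond orders in the IAO basis and charges are IAO charges, at B3LYP-D3(BJ)/def2-SVP. The transition state shows lengths of 2.04 Å for C7-N8 and 2.36 Å for O4-C6 at the transition state, and the path ends with C7-N8 at 1.37 Å at the product end of the path and O4-C6 at 1.34 Å.

How far has each new bond come? C7-N8 stands at 24% of its change in bond order at the transition state, and O4-C6 stands at 16% of its change in bond order. Along the path C7-N8 changes before O4-C6, and the path has a single stage. The two forming bonds have made 20% of their change in bond order on average at the transition state, and this is an early transition state.

What of the bonds already present in the partners? The saddle point has a bond order of 1.33 for N1-O4 at the transition state, a bond order of 2.15 for C7-N1 and a bond order of 2.44 for N8-C6.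

How much charge has passed between the partners on the way there? The optimised structure has a net charge of -0.01 e on partner A at the transition state and a net charge of 0.01 e on partner B at the transition state.

How high is the climb to this point? Here the level is ωB97M-V/def2-TZVP//B3LYP-D3(BJ)/def2-SVP in the gas phase, energies are told in electronic energy and a barrier is measured from the complex of the two partners, save where something else is named. The calculation finds a barrier that comes to 19.0 kcal/mol above the complex of the two partners, in electronic energy at ωB97M-V/def2-TZVP//B3LYP-D3(BJ)/def2-SVP in the gas phase.

What does it cost to bend each partner into shape, and what comes back from their contact? The 19.7 kcal/mol of electronic energy to distort partner A, the 4.6 kcal/mol of electronic energy to distort partner B and the electronic interaction energy of -17.0 kcal/mol between them add up to the barrier of 7.3 kcal/mol in electronic energy above the separated molecules at B3LYP-D3(BJ)/def2-SVP in the gas phase.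

Where does the step end? The five-membered ring lies at a -59.0 kcal/mol reaction energy between the minima at the two ends of the path, in electronic energy at ωB97M-V/def2-TZVP//B3LYP-D3(BJ)/def2-SVP in the gas phase.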